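The forecaster saw the drawn structures, the list of bonds that change, the level and the medium, and no number from the calculation. The reactant `CC(=O)N(C)[C:4]1=[CH:1][CH2:6][O:5][C:3](=O)[CH2:7]1` is a six-membered lactone ring that bears an N-methylacetamide group on C4. As drawn, two ring bonds go: C7-C3 breaks and C6-O5 breaks. C7-C4 rises to a double bond, C1-C6 rises to a double bond, C3-O5 rises to a double bond, and C4-C1 drops to a single bond. What remains is the diene `C=CC(=C)N(C)C(C)=O`, and C3 leaves with its two oxygen atoms as `O=C=O`.

The forecaster reasoned that two sigma bonds of the ring would have to stretch in the same step. It thought that the stability of the departing fragment would be set against this cost, and that the new diene would return only some conjugation energy. A demanding climb was therefore expected. The forecaster argued that the lone pair of the amide nitrogen would push electron density through C4 and C1 toward C6. That push should help the C1-C6 double bond to develop and should help to expel O5 as a carboxylate-like oxygen. The forecaster concluded that C6-O5 would be stretched considerably at the saddle point, while C7-C3 was expected to be stretched to a smaller degree. The forecaster pictured a diene still short of planarity and a departing fragment still bent, so it guessed a transition state in the middle of the path.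

The geometry comes first. In the optimised lactone the ring carbon-carbon bond shows a C7-C3 distance of 1.52 Å at the reactant end of the path, and the saddle point has a C7-C3 distance of 1.68 Å at the transition state. For this carbon-carbon contact, the forecast of 2.05 Å for C7-C3 was 0.37 Å too long. The ring carbon-oxygen bond starts from a C6-O5 distance of 1.43 Å at the reactant end of the path and reaches a C6-O5 distance of 2.25 Å at the transition state. The forecast of 2.30 Å for C6-O5 was 0.05 Å too long, which counts as a hit.

How far has each bond come in electronic terms? A convention is needed here: by bond order is meant the Wiberg bond order in the IAO basis, by charge the IAO charge, at B3LYP-D3(BJ)/def2-SVP. The calculation finds that C7-C3 stands at 25% of its change in bond order at the transition state, and that C6-O5 stands at 74% of its change in bond order. The mean is what locates the saddle point on the path: on average the two breaking bonds stand at 49% of their change in bond order. As to the position, the blind forecast that the transition state would be central holds: this is a central transition state.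

The height of the climb is the remaining question. In what follows, energies are given in electronic energy at ωB97X-D/def2-SVP//B3LYP-D3(BJ)/def2-SVP in the gas phase, unless something else is named, and a barrier is counted from the reactant at its lowest located minimum. The fragmentation of the lactone meets a 40.4 kcal/mol barrier in electronic energy above the reactant at its lowest located minimum at ωB97X-D/def2-SVP//B3LYP-D3(BJ)/def2-SVP in the gas phase. Against this number, the blind forecast of 38.0 kcal/mol for the barrier in electronic energy above the reactant at its lowest located minimum at ωB97X-D/def2-SVP//B3LYP-D3(BJ)/def2-SVP in the gas phase was 2.4 kcal/mol too low.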